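I start with the drawing of the methyl member: `C[CH:3]=[N+:9]=[N-:1].COC[C:2]#[C:8]C>>COC[C:2]1=[C:8](C)[C@H:3](C)[N:9]=[N:1]1`. C8 carries a methyl group. C2 carries a methylene group, and that methylene holds a methoxy group. This alkyne, `CC#CCOC`, is the same in all four members. C3 is the carbon end of the diazo unit, N9 is the central nitrogen with the positive formal charge, and N1 is the terminal nitrogen with the negative one.

Two bonds form: C3-C8 and N1-C2. At the transition state the reacting atoms form a ring of five atoms. C3-N9 drops to a single bond. C8-C2 is triple in the alkyne and double in the drawn ring. I commit to that list.

Now the variation. It sits on C3, directly on a carbon that takes up a new bond. The methyl partner is `C[CH:3]=[N+:9]=[N-:1]` and the ethyl partner is `CC[CH:3]=[N+:9]=[N-:1]`. In both, C3 holds an alkyl group. The methoxycarbonyl partner is `COC(=O)[CH:3]=[N+:9]=[N-:1]` and the acetyl partner is `CC(=O)[CH:3]=[N+:9]=[N-:1]`. In both of these, C3 holds a carbon doubly bonded to oxygen. That carbon holds a methoxy group in the one and a methyl group in the other. So I keep two pairs in my head: alkyl on C3, carbonyl on C3.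

Before any number, I take up a blind forecast made from the structures alone. The forecaster reasoned that the filled orbital of the diazo partner would donate into the empty orbital of the alkyne. It reasoned that raising the energy of that filled orbital would lower the barrier. Alkyl groups should leave C3 nucleophilic, so the methyl and ethyl members should have the lowest barriers. The forecaster argued that a carbonyl group on C3 would pull density out of the diazo unit. It argued that conjugation would also be partly sacrificed as C3 pyramidalized, and that both effects would push the barrier up. The forecaster judged that the ketone would be the stronger acceptor because the alkoxy oxygen of the ester would feed density back into its carbonyl. That would put the acetyl member above the methoxycarbonyl member. The forecaster reasoned that ethyl would add a little cost at the forming bond to C8 and would stand just above methyl. The forecaster expected that the barriers would rise from the methyl member through the ethyl and methoxycarbonyl members to the acetyl member.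

One convention comes in here: the level is ωB97M-V/def2-TZVP//B3LYP-D3(BJ)/def2-SVP in the gas phase, the energies are given in electronic energy and a barrier is counted from the separated molecules, unless something else is named.

Now the sequence of barriers. The blind forecast that the barriers would rise in the order the methyl member, the ethyl member, the methoxycarbonyl member and the acetyl member does not hold: in rising order of the barrier in electronic energy above the separated molecules at ωB97M-V/def2-TZVP//B3LYP-D3(BJ)/def2-SVP in the gas phase: the ethyl member, 14.9 kcal/mol, and the methyl member, 15.2 kcal/mol, about the same; the acetyl member, 18.5 kcal/mol; the methoxycarbonyl member, 19.6 kcal/mol. Across the four members I count a range of 4.7 kcal/mol between the lowest and the highest value of the barrier in electronic energy above the separated molecules at ωB97M-V/def2-TZVP//B3LYP-D3(BJ)/def2-SVP in the gas phase in the series.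

Now the reaction energies. In rising order of the reaction energy in electronic energy between the separate, relaxed molecules of the two sides at ωB97M-V/def2-TZVP//B3LYP-D3(BJ)/def2-SVP in the gas phase: the ethyl member, -59.3 kcal/mol, and the methyl member, -58.9 kcal/mol, about the same; the acetyl member, -49.5 kcal/mol, and the methoxycarbonyl member, -49.2 kcal/mol, about the same. Does the reaction energy go along with the barrier here? Among the four members, in every pair that differs in both, the lower barrier in electronic energy above the separated molecules at ωB97M-V/def2-TZVP//B3LYP-D3(BJ)/def2-SVP in the gas phase goes with the lower reaction energy between the separate, relaxed molecules of the two sides; in one further pair the barrier differs though the reaction energy does not.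

I step inside the transition state. The transition state is early in all four members. For what I read there I fix one more convention: the charges are IAO charges and the bond orders are of Wiberg's kind, in the IAO basis, at B3LYP-D3(BJ)/def2-SVP.

I measure the forming bond at the nitrogen end. In rising order of the length of N1-C2 at the transition state: the acetyl member, 2.21 Å, and the methoxycarbonyl member, 2.22 Å, about the same; the ethyl member, 2.34 Å, and the methyl member, 2.34 Å, about the same. How does the N1-C2 distance at the transition state go with the barrier? Among the four members, in every pair that differs in both, the lower barrier in electronic energy above the separated molecules at ωB97M-V/def2-TZVP//B3LYP-D3(BJ)/def2-SVP in the gas phase goes with the longer N1-C2 distance at the transition state; in one further pair the barrier differs though that distance does not.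

I read the same bond by its bond order. In rising order of the share of its change in bond order that N1-C2 has made at the transition state: the ethyl member, 21%, and the methyl member, 21%, about the same; the acetyl member, 27%, and the methoxycarbonyl member, 27%, about the same. I turn to the carbon end of the ring. For the alkyl pair, C3-C8 has covered 29% of the way to its product bond order at the transition state of the methyl member, and C3-C8 has covered 29% of the way to its product bond order at the transition state of the ethyl member. For the carbonyl pair, C3-C8 has covered 30% of the way to its product bond order at the transition state of the methoxycarbonyl member, and C3-C8 has covered 29% of the way to its product bond order at the transition state of the acetyl member.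

I stay at this point of the path and go through the charges. C8 is the alkyne carbon facing C3. In rising order of the charge on C8 at the transition state: the ethyl member, -0.08 e, and the methyl member, -0.08 e, about the same; the acetyl member, -0.05 e, and the methoxycarbonyl member, -0.05 e, about the same. The terminal nitrogen is next. In rising order of the charge on N1 at the transition state: the ethyl member, -0.11 e, and the methyl member, -0.11 e, about the same; the acetyl member, -0.07 e, and the methoxycarbonyl member, -0.06 e, about the same.

Now C3, the carbon that holds the varied group. In rising order of the charge on C3 at the transition state: the methoxycarbonyl member, -0.18 e, and the acetyl member, -0.17 e, about the same; the ethyl member, -0.13 e, and the methyl member, -0.13 e, about the same. Does the charge on C3 at the transition state go along with the barrier? Among the four members, in every pair that differs in both, the lower barrier in electronic energy above the separated molecules at ωB97M-V/def2-TZVP//B3LYP-D3(BJ)/def2-SVP in the gas phase goes with the less negative charge on C3 at the transition state; in one further pair the barrier differs though that charge does not.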